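What exactly changes between the two sides of this step, atom by atom?

Start with the groups around the reacting atoms, as the drawing has them: `CC(C)Cc1cccc[c:8]1[C:9](=O)[N:7]=[N+:4]=[N-:1]>>CC(C)Cc1cccc[c:8]1[N:7]=[C:9]=O.[N:4]#[N:1]`. The step drawn here, read from left to right, is a Curtius rearrangement.

On the left stands one molecule, an acyl azide. Its benzene ring has six carbons. One ring carbon, C8, carries the carbonyl carbon C9, and the ring carbon next to C8 carries an isobutyl group, a methylene joined to a carbon with two methyl groups. C9 has a double bond to oxygen and a single bond to N7. N7 opens a chain of three nitrogens, N7, N4 and N1, joined by the double bonds N7-N4 and N4-N1, with a formal plus charge on N4 and a formal minus charge on N1.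

On the right stand two molecules, an aryl isocyanate and dinitrogen. Two bonds break, C8-C9 and N7-N4, and one new bond forms, C8-N7. N7 now has C8 and C9 as its neighbours, and N4 is gone from it. C9-N7 rises to a double bond. C9 is no longer bonded to the ring: its two partners are N7 and oxygen, each through a double bond. N4 and N1 make up the separate dinitrogen molecule, where N4-N1 is drawn as a triple bond and neither atom bears a formal charge.

Each reaction energy is taken between the separate, relaxed molecules of the two sides; one set of geometries, optimised at B3LYP-D3(BJ)/def2-SVP, serves both levels; the comparison is of electronic energies in the gas phase. The reaction energy of this step is -46.5 kcal/mol at B3LYP-D3(BJ)/def2-SVP, -51.6 kcal/mol at B3LYP-D3(BJ)/def2-TZVP, a shift of -5.1 kcal/mol. Among the 224 steps counted for this class, the median shift is -4.8 kcal/mol and eight of ten fall between -5.4 kcal/mol and -4.5 kcal/mol; this step is among those counted and lies inside that span. For a further step of this class, take 4.8 kcal/mol off its reaction energy at B3LYP-D3(BJ)/def2-SVP to estimate the one at B3LYP-D3(BJ)/def2-TZVP; the margin is 0.6 kcal/mol (how far the span above reaches from its median); what the margin covers is the shift's spread among the counted steps, not the error of either level. Applied to this step, the rule turns -46.5 kcal/mol into -51.3 kcal/mol (less 4.8 kcal/mol), against -51.6 kcal/mol at B3LYP-D3(BJ)/def2-TZVP; 0.3 kcal/mol apart, inside the margin.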